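What do the drawn structures alone tell? In the diene `FC(F)(F)[C:4]([CH:9]=[CH2:8])=[CH2:3]` a trifluoromethyl group sits on the inner carbon C4, while the ends C3 and C8 are plain methylene carbons. In the other molecule, `O=C[C:5](Cl)=[CH2:6]`, C5 carries both a chlorine and an aldehyde group, and C6 is a methylene end. C8-C5 forms and C3-C6 forms, and the product `O=C[C@@:5]1(Cl)[CH2:8][CH:9]=[C:4](C(F)(F)F)[CH2:3][CH2:6]1` is a cyclohexene. C9-C4 rises to a double bond, while C3-C4, C8-C9 and C5-C6 drop to single bonds. At the saddle point the reacting atoms form a ring of six atoms, in the exo shape, with the aldehyde's carbonyl group s-cis to the reacting C5-C6 double bond.

How high should the climb be? The forecaster reasoned that the trifluoromethyl group pulls electrons out of the diene and that the other molecule is electron-poor as well. It reasoned that the frontier orbitals of such a pair would be poorly matched, so the barrier should lie above that of an ordinary activated cycloaddition. For the reaction energy the forecaster argued that trading two pi bonds for two sigma bonds should release much energy. It expected the fully substituted carbon with chlorine and aldehyde to take a little of that back.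

Before any number, what does it refer to? The convention: barriers are counted from the separated molecules; unless something else is named they are given in electronic energy, in the gas phase, at ωB97M-V/def2-TZVP//B3LYP-D3(BJ)/def2-SVP. On that footing the saddle point stands at a barrier of 15.8 kcal/mol in electronic energy above the separated molecules at ωB97M-V/def2-TZVP//B3LYP-D3(BJ)/def2-SVP in the gas phase. Against this value, the blind forecast of 18.5 kcal/mol for the barrier in electronic energy above the separated molecules at ωB97M-V/def2-TZVP//B3LYP-D3(BJ)/def2-SVP in the gas phase came out 2.7 kcal/mol too high. Across the whole step the calculation finds a reaction energy of -51.8 kcal/mol in electronic energy between the separate, relaxed molecules of the two sides at ωB97M-V/def2-TZVP//B3LYP-D3(BJ)/def2-SVP in the gas phase. The blind forecast of -38.0 kcal/mol for the reaction energy in electronic energy between the separate, relaxed molecules of the two sides at ωB97M-V/def2-TZVP//B3LYP-D3(BJ)/def2-SVP in the gas phase came out 13.8 kcal/mol too high.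

Is that the only barrier one can quote? What does the kind of energy do to it? To start with, going from electronic energy to electronic energy with zero-point energy at B3LYP-D3(BJ)/def2-SVP in the gas phase raises the barrier, counted from the separated molecules, by 1.5 kcal/mol. One kind further, going from electronic energy to enthalpy at B3LYP-D3(BJ)/def2-SVP in the gas phase moves the barrier, counted from the separated molecules, by 1.0 kcal/mol, which counts as about the same. The free energy comes next, and going from electronic energy to free energy (harmonic, 1 atm) at B3LYP-D3(BJ)/def2-SVP in the gas phase raises the barrier, counted from the separated molecules, by 14.1 kcal/mol. How are the softest vibrations to be handled? In the treatment after Grimme each vibration's entropy lies between that of a harmonic oscillator and that of a free rotor, the closer to the rotor the softer the vibration, while zero-point energy and enthalpy stay harmonic. With that treatment one obtains a barrier of 31.0 kcal/mol in free energy (low modes after Grimme, 1 atm) above the separated molecules at ωB97M-V/def2-TZVP//B3LYP-D3(BJ)/def2-SVP in the gas phase. Which standard state is meant also has to be known. The harmonic value for the other standard state is a barrier of 28.0 kcal/mol in free energy (harmonic, 1 M) above the separated molecules at ωB97M-V/def2-TZVP//B3LYP-D3(BJ)/def2-SVP in the gas phase.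

What remains is the level of theory, on unchanged geometries. Side by side, on the geometries optimised at B3LYP-D3(BJ)/def2-SVP, the saddle point's and those of the minima on both sides, the barrier in electronic energy above the separated molecules in the gas phase comes to 7.5 kcal/mol at B3LYP-D3(BJ)/def2-SVP, 11.3 kcal/mol at B3LYP-D3(BJ)/def2-TZVP, 11.9 kcal/mol at M06-2X/6-31G(d), 14.7 kcal/mol at M06-2X/def2-TZVP and 15.8 kcal/mol at ωB97M-V/def2-TZVP.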